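`CS[C:7]1=[CH:8][C@:11]2(Cl)[C:4](=O)[O:10][C@H:1]1[CH:6]=[CH:3]2>>O=[C:4]=[O:10].CS[c:7]1[cH:1][cH:6][cH:3][c:11](Cl)[cH:8]1`

`CC(C)(C)[C:7]1=[CH:8][C@:11]2(Cl)[C:4](=O)[O:10][C@H:1]1[CH:6]=[CH:3]2>>O=[C:4]=[O:10].CC(C)(C)[c:7]1[cH:1][cH:6][cH:3][c:11](Cl)[cH:8]1`

As drawn, from left to right, either reaction is a retro-Diels-Alder loss of carbon dioxide from the bicyclic adduct of a 2-pyrone and an alkyne.

The single change between the two structures lies on C7: the methylthio member carries a methylthio group there, bound through its sulfur atom, and the tert-butyl member carries a tert-butyl group, bound through its quaternary carbon. Each reactant is built on a six-membered carbocycle with two carbon-carbon double bonds. In it, C7 is double-bonded to C8, and C6 is double-bonded to C3. The ring carbons C1 and C11 stand opposite each other and are spanned by a two-atom bridge: C1 bears O10, O10 is joined to the carbonyl carbon C4, and C4 is joined to C11. C11 also bears a chlorine atom, and C1 a hydrogen atom. In both reactions C11-C4 breaks and C1-O10 breaks. C4 and O10 leave as carbon dioxide, with the carbonyl oxygen of C4. The varied group sits next to a reacting atom: C7 is bonded directly to C1, the atom that gives up O10. The six ring carbons remain as a benzene ring, which carries chlorine on C11 and the varied group on C7, with C8 between them.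

The numbers compared are electronic energies in the gas phase; both levels use one set of geometries, optimised at B3LYP-D3(BJ)/def2-SVP; two barriers that lie 1.0 kcal/mol or less apart count as too close to call; either member's barrier starts from the reactant at its lowest located minimum.

The barriers at B3LYP-D3(BJ)/def2-SVP are 16.1 kcal/mol for the methylthio member and 14.6 kcal/mol for the tert-butyl member; the gap is 1.5 kcal/mol, and the lower barrier is the tert-butyl member's.

The methylthio member comes to a barrier of 14.5 kcal/mol at B3LYP-D3(BJ)/def2-TZVP, the tert-butyl member to one of 13.2 kcal/mol: the two lie 1.3 kcal/mol apart, and the tert-butyl member has the lower barrier.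

Between B3LYP-D3(BJ)/def2-SVP and B3LYP-D3(BJ)/def2-TZVP the two barriers move by -1.6 kcal/mol (the methylthio member) and -1.4 kcal/mol (the tert-butyl member); the tert-butyl member's barrier less the methylthio member's makes a gap of -1.5 kcal/mol before the change and of -1.3 kcal/mol after, a move of 0.2 kcal/mol.

Among 329 counted pairs that 247 reactions of the class form, barriers move by 1.6 kcal/mol in the median, gaps by 0.2 kcal/mol, each taken without its sign; in eight of ten pairs the gap moves by 0.3 kcal/mol at most; taken over the 129 pairs whose gap is called at B3LYP-D3(BJ)/def2-SVP: the same order at B3LYP-D3(BJ)/def2-TZVP in 111, the other order in none, too close to call in 18; the class's count takes in this pair too.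

With a further pair of the class in view, take the gap at B3LYP-D3(BJ)/def2-SVP as the estimate of the gap at B3LYP-D3(BJ)/def2-TZVP, usually to within 0.3 kcal/mol; the barriers themselves move at least twice as far: 1.6 kcal/mol in the median against 0.2 kcal/mol; these numbers leave aside how near either level comes to the truth.

With 0.2 kcal/mol, the move of this pair's gap lies within the allowance of 0.3 kcal/mol; the pair's order holds: the tert-butyl member has the lower barrier at B3LYP-D3(BJ)/def2-SVP and at B3LYP-D3(BJ)/def2-TZVP.

How often such an estimate holds was counted on some computed cases of the class; for further cases it may hold less often.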